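What is the barrier of the step `[CH2:4]=[CH2:1].CC(C)=[CH:8][NH2:7]>>[CH3:1][CH3:4].CC(C)=[C:8]=[NH:7]` in each of two calculations on one set of geometries, where does the difference between them stand in the step's class, and what allowance does that give for a next step of the class? Two methyl groups sit on the carbon next to C8, the amino nitrogen N7 sits on C8 itself, and the ethene carbons C1 and C4 bear hydrogens alone. What changes in this step is this: two carbon-hydrogen bonds form, a carbon-hydrogen bond breaks, a hydrogen-nitrogen bond breaks, a carbon-nitrogen single bond becomes a double bond and a carbon-carbon double bond becomes a single bond; the class of this step holds steps that start from two molecules, taken from a public data set and computed anew, that share one pattern of such changes with it. In the steps of one class the same bonds change and the same ones share an atom; the members have at most 10 non-hydrogen atoms. The enamine carries H8 on C8 and H7 on N7, and these two hydrogens pass to ethene, H8 to C1 and H7 to C4. C8-H8 and N7-H7 break, while C1-H8 and C4-H7 form. C1-C4 drops to a single bond and N7-C8 rises to a double bond. At the saddle point the reacting atoms form a ring of six atoms, running C1, C4, H7, N7, C8, H8. The products are ethane and a ketenimine, in which C8 now bears no hydrogen and stands between two double bonds, and N7 bears one hydrogen. Electronic energies in the gas phase, barriers from the separated molecules; both levels on geometries from B3LYP-D3(BJ)/def2-SVP. From B3LYP-D3(BJ)/def2-SVP to ωB97M-V/def2-TZVP this step's barrier goes from 42.0 kcal/mol to 51.6 kcal/mol: by +9.6 kcal/mol. Its class, 62 steps computed alike, has a median of +10.6 kcal/mol for that change, with eight of ten from +9.3 kcal/mol to +12.2 kcal/mol: this step lies inside that span. For a next step computed alike expect the barrier at ωB97M-V/def2-TZVP within 1.6 kcal/mol of its barrier at B3LYP-D3(BJ)/def2-SVP plus the class's median: of the steps counted, eight of ten or more bear that out. This step's own barriers, 42.0 kcal/mol at B3LYP-D3(BJ)/def2-SVP and 51.6 kcal/mol at ωB97M-V/def2-TZVP, differ by 9.6 kcal/mol; once the median is added the distance is 1.0 kcal/mol (the sum: 52.6 kcal/mol): within the allowance. This step belongs to the 62 steps counted.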